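Take the step as drawn, labels and all: `Cc1cc(F)c[n:6]c1.CC(C)[C:8](=[O:9])[O:4][OH:7]>>Cc1cc(F)c[n+:6]([O-:7])c1.CC(C)[C:8]([OH:9])=[O:4]`. As drawn, from left to right, this step is an oxidation of a pyridine at nitrogen to its N-oxide by a peracid. What stands at the reacting atoms? You can read that off the left side. The molecule `Cc1c[n:6]cc(F)c1` is a pyridine whose ring nitrogen N6 bears no substituent, and a fluorine and a methyl group stand on the ring, each on a carbon two bonds away from N6. The peracid `CC(C)[C:8](=[O:9])[O:4][OH:7]` carries an isopropyl group on its carbonyl carbon C8, and O9 is the carbonyl oxygen. From C8 the peroxy chain runs through O4 to O7, and O7 holds the hydrogen H7. Which oxygen ends up on the nitrogen? It is O7, the one holding H7. On the right you find `Cc1cc(F)c[n+:6]([O-:7])c1`, the N-oxide, and `CC(C)[C:8](=[O:4])[OH:9]`, a carboxylic acid. What is new on that side? N6-O7 forms, and the drawing gives N6 a formal plus charge and O7 a formal minus charge. H7-O9 forms too, making O9 the hydroxyl oxygen of the acid. And which bonds are gone? O7-O4 breaks, and O7-H7 breaks, so O7 keeps N6 as its one bonded partner. Now look at C8: O4-C8 rises to a double bond, and C8-O9 drops to a single bond. O4 is the carbonyl oxygen of the acid. Each reaction energy is the difference between the separate, relaxed molecules of the two sides: what the product side has, less what the reactant side has; throughout this class two molecules become two others; everything here is at B3LYP-D3(BJ)/def2-SVP in the gas phase, the geometries and harmonic frequencies too; ideal gases, 1 atm for each species, 298.15 K: so the free energies are defined; the entropy term is the step's change of entropy times minus the temperature, and entropy that is lost gives that term a plus sign. This step's reaction energy: -24.9 kcal/mol in electronic energy, -23.7 kcal/mol in free energy; the correction is +1.2 kcal/mol. By itself the entropy term is +0.8 kcal/mol: no molecule is gained or lost, so almost none of the free motion becomes vibration, or vibration free motion; zero-point energy and thermal enthalpy make up the other +0.4 kcal/mol of the correction. Class aside, over 2,488 computed steps in which two molecules become two others, none larger than 24 non-hydrogen atoms, the corrections centre on a median of +1.9 kcal/mol, with four in five between -0.1 kcal/mol and +3.9 kcal/mol; for a similar step of a class not counted here the rule by the count of molecules lets the electronic reaction energy stand as the estimate; margin 3.9 kcal/mol. A step run backwards has the opposite correction, though, so that estimate holds only for steps like those counted. The 58 steps counted for this class have their median correction at +1.0 kcal/mol, and four in five of the corrections lie between +0.8 kcal/mol and +1.7 kcal/mol; the step told here stands inside that range. To estimate the reaction energy in free energy of a further step of this class, add 1.0 kcal/mol to its electronic reaction energy and allow a margin of 0.7 kcal/mol (how far that range reaches from its median: at least four in five of the counted steps stay within that margin); a margin here is on the correction alone, not on the reaction energy's own accuracy; a class whose margin is over half of its median (0.7 kcal/mol on 1.0 kcal/mol) settles the correction's sign in four cases of five and leaves its size between +0.8 kcal/mol and +1.7 kcal/mol: the sign carries over, the amount does not. Worked on this step, the rule by the count of molecules keeps -24.9 kcal/mol; the calculation has -23.7 kcal/mol; the two lie 1.2 kcal/mol apart, inside the count's margin of 3.9 kcal/mol. The class's rule, worked likewise: -24.9 kcal/mol plus 1.0 kcal/mol gives -23.9 kcal/mol, and that lies 0.2 kcal/mol from the computed -23.7 kcal/mol, inside the class's margin of 0.7 kcal/mol; on this step the class's rule is the closer of the two.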